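`CCC[NH2+:7][BH3-:1].C1CC1[N:3]=[CH2:4]`

A propyl chain sits on N7 and a cyclopropyl ring on N3 in the reaction as drawn, `CCC[NH2+:7][BH3-:1].C1CC1[N:3]=[CH2:4]>>CCC[NH:7][BH2:1].C1CC1[NH:3][CH3:4]`. The step drawn here, read from left to right, is a transfer of two hydrogens from an amine borane to an imine.

The amine borane `[BH3-:1][NH2+:7]CCC` joins boron B1 to nitrogen N7 by a single bond, with a formal negative charge on B1 and a formal positive charge on N7. Besides the propyl chain and B1, N7 carries two hydrogens, of which H7 is the reacting one; B1 carries three, of which H1 is the reacting one. The imine `[CH2:4]=[N:3]C1CC1` has a double bond between N3 and C4, and C4 is a methylene end bearing two hydrogens. H7 passes from N7 to N3: the bond H7-N7 breaks and the bond H7-N3 forms. H1 passes from B1 to C4: the bond B1-H1 breaks and the bond H1-C4 forms. C4-N3 drops to a single bond. On the product side, `[BH2:1][NH:7]CCC` carries no formal charge, with one hydrogen on N7 and two on B1. In `[CH3:4][NH:3]C1CC1`, C4 is a methyl group and N3 bears the former H7, C4 and the cyclopropyl ring.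

Barriers are heights above the separated molecules; the structures are the gas-phase ones throughout, and a solvent model is laid on them in single-point calculations; every barrier here is an electronic energy at B3LYP-D3(BJ)/def2-SVP. For this step the calculation gives a barrier of 6.4 kcal/mol in the gas phase and of 15.5 kcal/mol in a conductor-like polarizable continuum model of acetonitrile, a shift of +9.1 kcal/mol with the change of medium. Looking at all 117 counted steps of this class, the median of the shifts is +9.4 kcal/mol, and +6.9 kcal/mol to +11.1 kcal/mol is the span of eight in ten; this step belongs to those counted and lies within that span. When a further step of the class is taken up, add 9.4 kcal/mol to its barrier in the gas phase to estimate the one in the conductor-like model of acetonitrile; that estimate has a margin of 2.5 kcal/mol, the span's greatest distance from the median; no error of a continuum model is in that margin, only the spread of the shift. For the step at hand, 6.4 kcal/mol plus 9.4 kcal/mol gives 15.8 kcal/mol, and the calculation in the conductor-like model of acetonitrile has 15.5 kcal/mol; the two lie 0.3 kcal/mol apart, inside the margin; without the 9.4 kcal/mol of the rule the gap is 9.1 kcal/mol. B3LYP-D3(BJ)/def2-SVP puts this step's gas-phase barrier too low: on the same geometries ωB97M-V/def2-TZVP gives 15.1 kcal/mol.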